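The forecaster could see the two drawn structures, the bonds that change, and the level and medium of the calculation; it could see no energy, no length and no bond order. The reactant is `[H]/[N:3]=[C:8](/N)[O:1][C:9](=C)O` and the product is `C=[C:9](O)[NH:3][C:8](N)=[O:1]`. In the reactant C9 is bonded to O1, and O1 to C8, which carries an amino group and a double bond to N3. C9 also bears a hydroxyl group and a terminal methylene group. In the product C9 sits on N3, and C8 has a double bond to O1. Between the two pictures C9-O1 breaks and N3-C9 forms. N3-C8 drops to a single bond, and C8-O1 rises to a double bond. The reacting atoms N3, C8, O1 and C9 make up a ring of four atoms at the transition state.

From these structures the forecaster reasoned that a four-membered cyclic arrangement would be costly. It pictured the migrating carbon as partly bonded to both O1 and N3, so the barrier was expected to be intrinsically high. The forecaster argued that the hydroxyl group and the adjacent double bond on C9 would spread a developing positive charge (a mistake for the double bond: C9 is vinylic, not allylic, so of the two only the hydroxyl group can delocalise that charge). That should bring the barrier below the one for a plain alkyl shift, in the forecaster's view. The forecaster thought that the amino group on C8 would help N3 accept the carbon and help O1 release it. On geometry, the forecaster reasoned that both partial bonds would be of like length in such a shift. It expected the forming bond to be the slightly longer one. The position of the transition state was guessed as central.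

The geometry of the saddle point comes next. The calculation gives C9-O1 at 1.83 Å and N3-C9 at 2.00 Å at the transition state. For what lies behind these lengths a convention is needed: by bond order is meant the Wiberg bond order in the IAO basis, by charge the IAO charge, at B3LYP-D3(BJ)/def2-SVP on the data set's geometries. At the saddle point the calculation gives a C9-O1 bond order of 0.46 at the transition state and an N3-C9 bond order of 0.39. The two bonds of the three-atom unit show an N3-C8 bond order of 1.51 and a C8-O1 bond order of 1.23. On how far each has come: C9-O1 has made 56% of its change in bond order, and N3-C9 has made 36% of its change in bond order. On the two changing bonds: at the transition state, C9-O1 is further along than N3-C9. On their mean: the two forming and breaking bonds have made 46% of their change in bond order on average at the transition state. The charges at the three atoms of the shift are a charge of 0.42 e on C9, a charge of -0.51 e on N3 and a charge of -0.49 e on O1.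

The question of height remains, and it needs its own convention: what follows is electronic energy at B3LYP-D3/TZVP in the gas phase wherever nothing else is named, with each barrier counted from the reactant as the data set optimised it on its own. The RGD1 data set gives the energies, at B3LYP-D3/TZVP; ours, on the set's geometries, are the bond orders and charges, at B3LYP-D3(BJ)/def2-SVP; the set assigned the saddle point to this reaction with a trained classifier, and it reports no path followed from it at a DFT level. The data set lists this step in the opposite direction: the side told here as the reactant is the one that it lists as the product, and the barrier told here is counted from the data set's own energies of the saddle point and of that side. For the shift of C9 the calculation gives a barrier in electronic energy at B3LYP-D3/TZVP in the gas phase (above the reactant as the data set optimised it on its own) that comes to 42.5 kcal/mol. Between the two sides it gives a reaction energy of -26.6 kcal/mol in electronic energy at B3LYP-D3/TZVP in the gas phase (between the molecules of the two sides, each as the data set optimised it on its own). For the back reaction it gives a reverse barrier in electronic energy at B3LYP-D3/TZVP in the gas phase (above the product as the data set optimised it on its own) that comes to 69.0 kcal/mol.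

The verdicts can now be set down item by item. On the breaking bond: the blind forecast of 1.95 Å for C9-O1 at the transition state is 0.12 Å longer than the calculated value and counts as a hit. On the forming bond: the forecast of 2.05 Å for N3-C9 is 0.05 Å longer than the calculated value and counts as a hit. On the position of the saddle point: the blind forecast that the transition state would be central holds: the saddle point is central. On the barrier: the blind forecast of 32.0 kcal/mol for the barrier in electronic energy at B3LYP-D3/TZVP in the gas phase (above the reactant as the data set optimised it on its own) lies 10.5 kcal/mol under the calculated value.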